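`O=[S@@:2](c1ccccc1)[O:8][CH2:6][C:4](c1ccco1)=[CH2:5]`

The step is drawn with a phenyl group on sulfur S2 and a furan ring on C4: `O=[S@@:2](c1ccccc1)[O:8][CH2:6][C:4](c1ccco1)=[CH2:5]>>O=[S:2](c1ccccc1)([CH2:5][C:4](c1ccco1)=[CH2:6])=[O:8]`. The step drawn here, read from left to right, is a [2,3] rearrangement of an allyl sulfinate to an allyl sulfone. On the left, S2 has three partners: the phenyl ring, a terminal oxygen drawn with a double bond, and O8 drawn with a single bond; the drawing also marks a defined configuration at S2. O8 links sulfur to the methylene carbon C6, and C6 is bonded to C4. C4 is an alkene carbon: besides C6, it carries the furan ring, attached through the ring carbon next to the ring oxygen, and it is double-bonded to the terminal methylene carbon C5. On the right, S2 has four partners: the phenyl ring, the terminal oxygen, O8 and C5. Both oxygens are doubly bonded to S2, and no configuration is marked at sulfur. O8 is now a terminal oxygen, with S2 as its only partner. C5 is a methylene carbon between S2 and C4, and C6 is the terminal methylene carbon of the alkene. The new bond on the product side is the carbon-sulfur bond C5-S2. The carbon-oxygen bond C6-O8 breaks and is gone from the product. O8-S2 rises to a double bond. C4-C6 rises to a double bond, and C5-C4 drops to a single bond. Electronic energies in the gas phase are used throughout; reaction energies are differences between the reactant and the product, each at its lowest located minimum; the two levels differ in how the energy is computed, not in the structures: the geometries are those of B3LYP-D3(BJ)/def2-SVP. The reaction energy of this step is -9.0 kcal/mol at M06-2X/def2-TZVP, -11.4 kcal/mol at ωB97M-V/def2-TZVP; the shift is -2.4 kcal/mol. Over 98 counted steps of this class, the same change of level shifts the reaction energy by -2.1 kcal/mol in the median, by -2.4 kcal/mol to -1.8 kcal/mol in eight of ten; this step, not one of those counted, lies at the lower end of that span. As to a further step of the class, take 2.1 kcal/mol off its reaction energy at M06-2X/def2-TZVP to estimate the one at ωB97M-V/def2-TZVP, give or take 0.3 kcal/mol, that span's farthest reach from its median; it is the shift's spread that the margin measures: how near either level comes to the true value is another matter. Applied to this step, the rule turns -9.0 kcal/mol into -11.1 kcal/mol (less 2.1 kcal/mol); the calculation at ωB97M-V/def2-TZVP has -11.4 kcal/mol; the two values lie 0.3 kcal/mol apart, inside the margin; taken over unchanged, the value at M06-2X/def2-TZVP would lie 2.4 kcal/mol from the one at ωB97M-V/def2-TZVP.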